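`c1ccc(O[C:9]([CH:3]=[C:4]=[O:2])=[O:8])cc1.C[C:6]#[CH:10]>>C[c:6]1[c:4](=[O:2])[cH:3][c:9](Oc2ccccc2)[o:8][cH:10]1`

`c1cc([C:9]([CH:3]=[C:4]=[O:2])=[O:8])ccn1.C[C:6]#[CH:10]>>C[c:6]1[c:4](=[O:2])[cH:3][c:9](-c2ccncc2)[o:8][cH:10]1`

Taken from left to right as drawn, the one reaction is a [4+2] cycloaddition of an alpha-oxoketene with an alkyne to a 4H-pyran-4-one and so is the other.

Each left-hand side holds the same alkyne, its C6 bearing the methyl group and its C10 a hydrogen, beside an alpha-oxoketene with the chain O8, C9, C3, C4, O2. Each right-hand side holds one molecule. In the phenoxy member and the 4-pyridyl member alike, the right-hand side has two bonds that the left-hand side lacks: O8-C10 and C4-C6. These new bonds close a six-membered ring of O8, C9, C3, C4, C6 and C10. No pair of atoms bonded on the left-hand side is parted on the right-hand side. C9-C3 rises to a double bond. O8-C9 drops to a single bond, and so does C3-C4. C10-C6 drops from a triple to a double bond. The one group that is changed stands on C9: in the phenoxy member it is a phenoxy group, joined to C9 through its oxygen, and in the 4-pyridyl member a 4-pyridyl group, joined to C9 through the ring carbon para to the nitrogen. On the left-hand side the group stands on the carbonyl carbon C9, and on the right-hand side on the ring carbon C9, between O8 and C3. On each side it sits directly on an atom whose bonds change. That atom is next to O8, one end of the new bond O8-C10, and two bonds from C4, one end of the new bond C4-C6.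

Right-hand side less left-hand side, taken between the separate, relaxed molecules of the two sides: that is either member's reaction energy; the level B3LYP-D3(BJ)/def2-SVP and the gas phase are common to the four reaction energies; the four numbers rest on the structures optimised at B3LYP-D3(BJ)/def2-SVP, on which the harmonic frequencies are computed at the same level; a difference of 1.0 kcal/mol or less is too close to call; above that, the lower reaction energy is the more negative or less positive one; in the free energies the temperature is 298.15 K and each molecule is an ideal gas at 1 atm; where two molecules become one, the free motion of two is traded for vibration in one, and the entropy so lost puts the reaction energy in free energy above the electronic one.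

Taken in electronic energy, the reaction energy is -49.6 kcal/mol in the phenoxy member's case and -63.1 kcal/mol in the 4-pyridyl member's; the difference comes to 13.5 kcal/mol, and the lower value belongs to the 4-pyridyl member.

The reaction energies in free energy are -31.2 kcal/mol (the phenoxy member) and -44.6 kcal/mol (the 4-pyridyl member): a difference of 13.4 kcal/mol, and the 4-pyridyl member lies lower.

The difference, the 4-pyridyl member's reaction energy less the phenoxy member's, is itself a reaction energy: that of a formal exchange, the 4-pyridyl member's reaction run forwards and the phenoxy member's run backwards.

The phenoxy member's reaction energy shifts by +18.4 kcal/mol between electronic energy and free energy; the 4-pyridyl member's shifts by +18.5 kcal/mol; the difference between the two changes by 0.1 kcal/mol, from -13.5 kcal/mol to -13.4 kcal/mol.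

For 333 pairs from 229 reactions of the class, a pair's difference changes by a median of 0.5 kcal/mol, against 18.8 kcal/mol for a reaction energy alone, both as sizes; in eight pairs out of ten the change is 1.1 kcal/mol or less; for the 217 pairs that can be ranked in electronic energy, the ranking in free energy is the same in 201, reversed in none and too close to call in 16; this pair is part of that count.

If a further pair from the class is to be judged, the difference in electronic energy is kept as the estimate in free energy, with 1.1 kcal/mol either way covering eight cases out of ten; of the 217 ranked pairs the ranking survives in 201; single reaction energies are shifted at least twice as much, 18.8 kcal/mol against 0.5 kcal/mol in the median; the accuracy of the harmonic treatment is not what these counts test.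

For this pair the rule is off by 0.1 kcal/mol, a miss within the 1.1 kcal/mol that covers eight pairs in ten; the 4-pyridyl member stays the lower member, in electronic energy and in free energy.

How often such an estimate holds was counted on some computed cases of the class; for further cases it may hold less often.

B3LYP-D3(BJ)/def2-SVP puts the electronic reaction energies too low: on the same geometries ωB97M-V/def2-TZVP gives -44.3 kcal/mol for the phenoxy member and -56.1 kcal/mol for the 4-pyridyl member.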